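The azide `C[N:6]=[N+:9]=[N-:4]` carries a methyl group on N6, N9 stands in the middle of the chain, and N4 at the other end is bare. In the alkyne `Clc1ccc(C[C:8]#[CH:3])cc1` the triple bond joins C8, which bears the methylene of the chlorine-substituted benzyl group, to C3, which bears a hydrogen. Each end of the azide can meet either end of the alkyne, and two bonds form in either case. The path called substituted carbon at substituted nitrogen is drawn as `C[N:6]=[N+:9]=[N-:4].Clc1ccc(C[C:8]#[CH:3])cc1>>C[n:6]1[n:9][n:4][cH:3][c:8]1Cc1ccc(Cl)cc1`: N6-C8 and N4-C3 form, and the product is `C[n:6]1[n:9][n:4][cH:3][c:8]1Cc1ccc(Cl)cc1`, with the methyl-bearing N6 bonded to the benzyl-bearing C8. The path called substituted carbon at terminal nitrogen is drawn as `C[N:6]=[N+:9]=[N-:4].Clc1ccc(C[C:8]#[CH:3])cc1>>C[n:6]1[n:9][n:4][c:8](Cc2ccc(Cl)cc2)[cH:3]1`: N6-C3 and N4-C8 form, and the product is `C[n:6]1[cH:3][c:8](Cc2ccc(Cl)cc2)[n:4][n:9]1`, with the hydrogen-bearing C3 bonded to N6 and the benzyl-bearing C8 bonded to N4. Both products contain N6, N9, N4, C3 and C8 in a five-membered ring.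

The forecaster reasoned that the two paths would differ only in the turn of the alkyne relative to the azide. It reasoned that the benzylic methylene would be a weak donor and would polarise the triple bond only weakly. The forecaster mistakenly pictured N4 as the more nucleophilic end of the azide and N6 as the more electrophilic end; in fact the substituted N6 is the nucleophilic end and the terminal N4 the electrophilic one. The forecaster expected that C3 would accept electron density slightly better than C8, which is probably mistaken too, as a weak donor on C8 tends to make C3 the more nucleophilic carbon. It reasoned from its two premises that the electronic preference would point marginally toward forming N4-C3 and N6-C8. The forecaster argued that placing C8 next to N6 would cost some repulsion, and that the substituted carbon at terminal nitrogen path would avoid it. The two preferences were expected to be small and to point in opposite directions. The forecaster judged that the two barriers would be about the same, and it guessed a figure for the gap between them.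

Unless the sentence names something else, read every energy as electronic energy at ωB97M-V/def2-TZVP on geometries from B3LYP-D3(BJ)/def2-SVP in the gas phase and every barrier as measured from the separated molecules. The blind forecast that the two barriers would come out about the same does not hold: the barrier in electronic energy above the separated molecules at ωB97M-V/def2-TZVP//B3LYP-D3(BJ)/def2-SVP in the gas phase on the substituted carbon at terminal nitrogen path, 20.0 kcal/mol, is higher than that on the substituted carbon at substituted nitrogen path, 18.1 kcal/mol. Now the gap. The blind forecast of 0.6 kcal/mol for the gap between the two barriers in electronic energy above the separated molecules at ωB97M-V/def2-TZVP//B3LYP-D3(BJ)/def2-SVP in the gas phase came out 1.3 kcal/mol too small.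

The substituted carbon at substituted nitrogen path is favoured over the substituted carbon at terminal nitrogen path, of the paths computed. In the calculation, the barrier in electronic energy above the separated molecules at ωB97M-V/def2-TZVP//B3LYP-D3(BJ)/def2-SVP in the gas phase of the substituted carbon at substituted nitrogen path lies 1.9 kcal/mol below that of the substituted carbon at terminal nitrogen path.

The two saddle points can now be compared atom by atom. In each of them the reacting atoms form a ring of five atoms. The charges are IAO charges and the bond orders are of Wiberg's kind, in the IAO basis, at B3LYP-D3(BJ)/def2-SVP. Along the two reaction coordinates, the transition state is early in both paths. For the two new bonds of the path with the benzyl-bearing carbon at N6, N4-C3 and N6-C8 are about equally far along at the transition state of the substituted carbon at substituted nitrogen path, with a synchronicity of 0.92 at the transition state of the substituted carbon at substituted nitrogen path. Turning the alkyne round gives the matching statement: at the transition state of the substituted carbon at terminal nitrogen path, N6-C3 and N4-C8 are about equally far along, with a synchronicity of 0.97 at the transition state of the substituted carbon at terminal nitrogen path. The two paths are about the same in the mean share of their change in bond order that the two forming bonds have made and the charge on N4, all at the transition state.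

The charges on the remaining reacting atoms can be read side by side. The substituted carbon at substituted nitrogen path has N6 with a charge of -0.21 e at the transition state of the substituted carbon at substituted nitrogen path, C8 with a charge of 0.00 e and C3 with a charge of -0.23 e. The substituted carbon at terminal nitrogen path has N6 with a charge of -0.19 e at the transition state of the substituted carbon at terminal nitrogen path, C3 with a charge of -0.21 e and C8 with a charge of -0.04 e.

Now the two ring products. The reaction energy in electronic energy between the separate, relaxed molecules of the two sides at ωB97M-V/def2-TZVP//B3LYP-D3(BJ)/def2-SVP in the gas phase on the substituted carbon at terminal nitrogen path, -76.1 kcal/mol, and that on the substituted carbon at substituted nitrogen path, -76.7 kcal/mol, are about the same.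

One further pair of barriers comes from the method of the geometries themselves: the barrier in electronic energy above the separated molecules at B3LYP-D3(BJ)/def2-SVP in the gas phase on the substituted carbon at terminal nitrogen path, 14.4 kcal/mol, is higher than that on the substituted carbon at substituted nitrogen path, 11.9 kcal/mol.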